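The forecaster inferred from `Cl[C:7]([CH:1]=[CH2:2])=[CH2:9].C/[CH:6]=[CH:3]/C=O>>C[C@@H:6]1[CH2:2][CH:1]=[C:7](Cl)[CH2:9][C@H:3]1C=O` that the formyl group on C3 would draw electron density out of the double bond C6-C3. As drawn, from left to right, this step is a Diels-Alder reaction. Partner A is `[CH2:2]=[CH:1][C:7](=[CH2:9])Cl`, which bears C1, C2, C7 and C9, and partner B is `C/[CH:6]=[CH:3]/C=O`, which bears C3 and C6. Read from the drawing, C2-C6 and C9-C3 are the two new bonds, C1-C7 rises to a double bond, and C2-C1, C7-C9 and C6-C3 each drop to a single bond. The ring of the product holds six carbons, C6, C2, C1, C7, C9 and C3, with the methyl group on C6, the chlorine on C7 and the formyl group on C3.

The forecaster reasoned that C6, the carbon remote from the formyl group, would be the more electrophilic centre. C2 should therefore bind C6 more tightly than C9 binds C3. The methyl group on C6 was thought to offset part of this effect. The chlorine on C7 should also temper the nucleophilicity of C9 slightly. The forecaster judged that the difference between the two forming bonds would stay moderate. It reasoned that C2-C6 would be the shorter forming bond at the transition state and C9-C3 the longer one. The forecaster argued that polarization between the two partners should lower the barrier. It reasoned that the methyl group would add cost by weakening the electron poverty of partner B. The forecaster inferred a single figure for the barrier from these opposing effects. The forecaster pictured both forming bonds as still distant from their final single-bond values. It reasoned that the pi bonds would already be substantially disturbed, and it concluded that the transition state would be central.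

The path has a single stage. The path in the calculation is the exo one, with the formyl group as reference group, and the carbonyl group on C3 is s-cis. The saddle point carries a single imaginary frequency of 446i cm-1. For the energies of the step, energies are given in electronic energy with zero-point energy at ωB97M-V/def2-TZVP//B3LYP-D3(BJ)/def2-SVP in the gas phase and a barrier is counted from the separated molecules, unless something else is named. Between the two sides the calculation places a reaction energy of -38.3 kcal/mol at ωB97M-V/def2-TZVP//B3LYP-D3(BJ)/def2-SVP in the gas phase, in electronic energy with zero-point energy, between the separate, relaxed molecules of the two sides. Reaching the saddle point demands 19.4 kcal/mol of electronic energy to distort partner A into its transition-state shape at B3LYP-D3(BJ)/def2-SVP in the gas phase, alongside 13.1 kcal/mol of electronic energy to distort partner B into its transition-state shape at B3LYP-D3(BJ)/def2-SVP in the gas phase. Opposite these stands an electronic interaction energy of -19.8 kcal/mol between the two distorted partners at the transition state at B3LYP-D3(BJ)/def2-SVP in the gas phase. The first figure for the climb is a 12.8 kcal/mol barrier at B3LYP-D3(BJ)/def2-SVP in the gas phase, in electronic energy, above the separated molecules. The second is a 21.7 kcal/mol barrier at ωB97M-V/def2-TZVP//B3LYP-D3(BJ)/def2-SVP in the gas phase, in electronic energy with zero-point energy, above the separated molecules. The blind forecast of 24.5 kcal/mol for the barrier in electronic energy with zero-point energy above the separated molecules at ωB97M-V/def2-TZVP//B3LYP-D3(BJ)/def2-SVP in the gas phase proved 2.8 kcal/mol too high.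

The geometry comes next. The optimised saddle point has C2-C6 measuring 2.08 Å at the transition state. The forecast of 2.22 Å for C2-C6 proved 0.14 Å too long, which counts as a hit. The other new bond appears with C9-C3 measuring 2.45 Å. The forecast of 2.40 Å for C9-C3 proved 0.05 Å too short, which counts as a hit. For comparison, the path ends with C2-C6 measuring 1.54 Å at the product end of the path and C9-C3 measuring 1.54 Å.

The remaining question is how far the bonds have come. Here the charges are IAO charges and the bond orders are of Wiberg's kind, in the IAO basis, at B3LYP-D3(BJ)/def2-SVP. The two new bonds stand at a bond order of 0.44 for C2-C6 at the transition state and a bond order of 0.27 for C9-C3. Within partner A the calculation has a bond order of 1.34 for C1-C7, a bond order of 1.45 for C2-C1 and a bond order of 1.53 for C7-C9. Within partner B there is a bond order of 1.40 for C6-C3. The saddle point is assigned a synchronicity of 0.77 at the transition state. Of the stretching of the two forming bonds in the imaginary mode, C2-C6 makes up 64%. C2-C6 has covered 44% of the way to its product bond order at the transition state, and C9-C3 has covered 28% of the way to its product bond order. On average the two forming bonds stand at 36% of their change in bond order. The blind forecast that the transition state would be central does not hold: the saddle point is early.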